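Let us begin with what the forecaster could see, and what it could not. It had the structures, the bonds that change, the level, the medium and the question. It had no number of the calculation: no energy, no length, no charge. You start from the same place, so look at the step as drawn: `CCC[C@@:9](C(C)C)([C:1](=[O:7])[O-:8])[N+:3](=[O:5])[O-:2]>>CCC/[C:9](C(C)C)=[N+:3](\[O-:5])[O-:2].[C:1](=[O:7])=[O:8]`

The step drawn here, read from left to right, is a loss of carbon dioxide from a nitroacetate anion.

What can you read off the drawing? C9 carries four groups: a propyl group, an isopropyl group, the nitro group through N3, and the carboxylate carbon C1. As drawn, O8 bears the negative charge of the carboxylate, and N3 and O2 bear the formal charges of the nitro group. On the right, C1 has left with O7 and O8 as carbon dioxide. C1-C9 breaks, and no new bond forms between separate atoms. C9-N3 rises to a double bond, N3-O5 drops to a single bond, and O8-C1 rises to a double bond. O5 and O2 now both bear a negative charge, and N3 a positive one.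

So what did the forecaster make of this? The forecaster reasoned that the electron pair left on C9 would be pushed into the nitro group. The forecaster judged the nitro group an excellent acceptor for that pair. The forecaster expected C9 to flatten toward a trigonal shape as C1 departed. The forecaster argued that the products would spread the charge over a delocalized anion and a neutral molecule, and that this would lower the cost of separation. From these points the forecaster inferred a figure for the barrier. The forecaster pictured C1-C9 stretched past a normal single bond at the transition state, and it guessed a length for that bond. The forecaster expected the carboxylate carbon to be partly linearized and the nitro group partly rehybridized there. It reasoned that the charge transfer would still be incomplete, and that the transition state would sit midway between reactant and product.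

Now you can turn to the calculation. Energies are given in electronic energy at ωB97M-V/def2-TZVP//B3LYP-D3(BJ)/ma-def2-SVP (with p functions on hydrogen) in a conductor-like polarizable continuum model of water and a barrier is counted from the reactant at its lowest located minimum, unless something else is named; the geometries were optimised in that medium too.

The transition state on this path has a single imaginary frequency of 332i cm-1. How high does it lie?

Level after level on the same structures (the saddle point and the minima on both sides, from B3LYP-D3(BJ)/ma-def2-SVP (with p functions on hydrogen)), the barrier in electronic energy above the reactant at its lowest located minimum in a conductor-like polarizable continuum model of water reads 11.7 kcal/mol at B3LYP-D3(BJ)/ma-def2-SVP (with p functions on hydrogen), 9.6 kcal/mol at B3LYP-D3(BJ)/def2-TZVP, 14.9 kcal/mol at M06-2X/def2-TZVP, 14.8 kcal/mol at ωB97X-D/def2-TZVP and 16.6 kcal/mol at ωB97M-V/def2-TZVP.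

The blind forecast of 20.0 kcal/mol for the barrier in electronic energy above the reactant at its lowest located minimum at ωB97M-V/def2-TZVP//B3LYP-D3(BJ)/ma-def2-SVP (with p functions on hydrogen) in a conductor-like polarizable continuum model of water proved 3.4 kcal/mol too high.

And the two sides of the step? Between them the calculation places a reaction energy of 12.7 kcal/mol at ωB97M-V/def2-TZVP//B3LYP-D3(BJ)/ma-def2-SVP (with p functions on hydrogen) in a conductor-like polarizable continuum model of water, in electronic energy, between the separate, relaxed molecules of the two sides.

What about the medium? The barrier, counted from the reactant at its lowest located minimum, rises by 5.5 kcal/mol on the way from the gas phase into a conductor-like polarizable continuum model of water, at B3LYP-D3(BJ)/ma-def2-SVP (with p functions on hydrogen), both on the geometries optimised in a conductor-like polarizable continuum model of water, in electronic energy. The barrier, counted from the reactant at its lowest located minimum, rises by 4.9 kcal/mol on the way from the gas phase into a conductor-like polarizable continuum model of dichloromethane, at B3LYP-D3(BJ)/ma-def2-SVP (with p functions on hydrogen), both on the geometries optimised in a conductor-like polarizable continuum model of water, in electronic energy.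

Look next at the breaking bond, where the path runs from C1-C9 measuring 1.60 Å at the reactant end of the path to C1-C9 measuring 2.30 Å at the transition state. The forecast of 2.15 Å for C1-C9 proved 0.15 Å too short, which counts as a hit.

For the remaining questions you need one more convention: the bond orders are of Wiberg's kind, in the IAO basis and the charges are IAO charges, at B3LYP-D3(BJ)/ma-def2-SVP (with p functions on hydrogen). What do the bonds look like at the transition state? The calculation shows C1-C9 with a bond order of 0.22 at the transition state and C9-N3 with a bond order of 1.26. Around the nitrogen you find N3-O5 with a bond order of 1.25 and N3-O2 with a bond order of 1.26. On the departing carbon you find O8-C1 with a bond order of 1.79 and C1-O7 with a bond order of 1.79.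

And the charges on the two carbons? For the departing carbon, the path runs from a charge of 0.51 e on C1 at the reactant end of the path to a charge of 0.61 e on C1 at the transition state. For the carbon that stays, it runs from a charge of 0.02 e on C9 at the reactant end of the path to a charge of -0.05 e on C9 at the transition state.

How far has the breaking bond come? C1-C9 has covered 74% of the way to its product bond order. The blind forecast that the transition state would be central does not hold: the transition state is late.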